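Two bonds have to be made in `CS(=O)(=O)[N:9]=[N+:2]=[N-:1].C[Se][CH:3]=[CH2:7]>>C[Se][C@@H:3]1[N:9](S(C)(=O)=O)[N:2]=[N:1][CH2:7]1`: N9-C3 and N1-C7. N9 is the azide nitrogen that carries the methanesulfonyl group, and N1 is the terminal nitrogen at the other end of the azide. On the other partner, C3 bears the methylselenyl group and C7 is the methylene end of the carbon-carbon double bond. Reading the two sides of the drawing against each other, N9-N2 drops to a single bond and C3-C7 drops to a single bond. The product `C[Se][C@H:3]1[CH2:7][N:1]=[N:2][N:9]1S(C)(=O)=O` holds a five-membered ring made up of C3, N9, N2, N1 and C7. As drawn, from left to right, this step is a 1,3-dipolar cycloaddition of an azide to an alkene.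

In the calculation, the saddle point of this step has the reacting atoms in a ring of five atoms. That saddle point and the minima on both sides were optimised at B3LYP-D3(BJ)/def2-SVP, and every other level discussed here is a single point on those geometries. Three questions are open. What barrier does the geometry's own level assign to the step? What barriers do the other two levels assign to the same saddle point? And how far does each of them lie from the first?

Energies are given in electronic energy at B3LYP-D3(BJ)/def2-SVP in the gas phase and a barrier is counted from the separated molecules, unless something else is named. The calculation gives the step a 9.3 kcal/mol barrier at B3LYP-D3(BJ)/def2-SVP in the gas phase, in electronic energy, above the separated molecules. The first single point yields a 20.8 kcal/mol barrier at M06-2X/def2-TZVP//B3LYP-D3(BJ)/def2-SVP in the gas phase, in electronic energy, above the separated molecules. The second single point comes to a 13.1 kcal/mol barrier at PBE0-D3(BJ)/def2-TZVP//B3LYP-D3(BJ)/def2-SVP in the gas phase, in electronic energy, above the separated molecules.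

The two ends of the step can be put to the same three levels. The optimised structures have a -29.6 kcal/mol reaction energy at B3LYP-D3(BJ)/def2-SVP in the gas phase, in electronic energy, between the separate, relaxed molecules of the two sides. The first single point assigns them a -26.3 kcal/mol reaction energy at M06-2X/def2-TZVP//B3LYP-D3(BJ)/def2-SVP in the gas phase, in electronic energy, between the separate, relaxed molecules of the two sides. The second assigns them a -29.2 kcal/mol reaction energy at PBE0-D3(BJ)/def2-TZVP//B3LYP-D3(BJ)/def2-SVP in the gas phase, in electronic energy, between the separate, relaxed molecules of the two sides.

This discussion is confined to one saddle point, and it passes no judgement on which of these levels is right. What remains is the size of each shift in the barrier, taken in the same order of levels. For the first single point, in electronic energy in the gas phase, the change from B3LYP-D3(BJ)/def2-SVP to M06-2X/def2-TZVP//B3LYP-D3(BJ)/def2-SVP raises the barrier, counted from the separated molecules, by 11.5 kcal/mol. For the second, in electronic energy in the gas phase, the change from B3LYP-D3(BJ)/def2-SVP to PBE0-D3(BJ)/def2-TZVP//B3LYP-D3(BJ)/def2-SVP raises the barrier, counted from the separated molecules, by 3.8 kcal/mol.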